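`CC(=O)/[CH:3]=[N+:8](\C)[CH2-:7].C=CC[CH:4]=[CH2:5]`

Two bonds have to be made, C3-C4 and C7-C5. The whole reaction as drawn: `CC(=O)/[CH:3]=[N+:8](\C)[CH2-:7].C=CC[CH:4]=[CH2:5]>>C=CC[C@H:4]1[C@H:3](C(C)=O)[N:8](C)[CH2:7][CH2:5]1`. As drawn, from left to right, this step is a 1,3-dipolar cycloaddition of an azomethine ylide to an alkene.

I take the partners one at a time. One partner is `CC(=O)/[CH:3]=[N+:8](\C)[CH2-:7]`. C3 carries the acetyl group and is double-bonded to N8. N8 carries a methyl group and the formal positive charge. C7 is a methylene end with the formal negative charge, and it is attached to N8. So the three-atom unit C3, N8, C7 has a carbon at each end.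

The other partner is `C=CC[CH:4]=[CH2:5]`. C4 and C5 make up its terminal double bond. C5 is the methylene end, and C4 carries the allyl group. The allyl group has a double bond of its own, and that one stands unchanged in the product.

Now I connect them. C3 goes to C4. C7 goes to C5. C4-C5 drops to a single bond, and so does C3-N8. Neither partner loses an atom. The product is `C=CC[C@@H:4]1[CH2:5][CH2:7][N:8](C)[C@H:3]1C(C)=O`. Its ring has five members, one of them nitrogen. The formal charges are gone. The acetyl group stays on C3, the allyl group stays on C4, and the methyl group stays on N8. This path is exo, and the carbonyl group on C3 is s-cis.

Now the path itself. I fix my terms: energies are given in electronic energy at B3LYP-D3(BJ)/def2-SVP in the gas phase and a barrier is counted from the complex of the two partners, unless something else is named. Charges are IAO charges and bond orders are Wiberg bond orders in the IAO basis.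

I look at the distance C3-C4 and the distance C7-C5: 25% of the way along the stretch of the path in which the bonds change, the electronic energy at B3LYP-D3(BJ)/def2-SVP in the gas phase lies 5.5 kcal/mol above the complex of the two partners; C3-C4 measures 2.71 Å (bond order 0.10), C7-C5 measures 2.57 Å (0.13).

Where does the transition state lie? 43% of the stretch of the path in which the bonds change lies before the transition state.

By bond order, how far has the pair of forming bonds come at the transition state? The two forming bonds have made 29% of their change in bond order at the transition state, on average: by that measure (under 40% early, over 60% late) it is early; where it lies on the way, in per cent of the stretch, is another measure.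

How high is the barrier? The calculation gives a 7.7 kcal/mol barrier at B3LYP-D3(BJ)/def2-SVP in the gas phase, in electronic energy, above the complex of the two partners. Right beside it stands a 9.4 kcal/mol barrier at ωB97M-V/def2-TZVP//B3LYP-D3(BJ)/def2-SVP in the gas phase, in electronic energy, above the complex of the two partners.

The path runs in one stage.

I return to C3-C4 and C7-C5: 99% of the way along the stretch of the path in which the bonds change, the electronic energy at B3LYP-D3(BJ)/def2-SVP in the gas phase lies 28.9 kcal/mol below the complex of the two partners; C3-C4 measures 1.79 Å (bond order 0.85), C7-C5 measures 1.56 Å (0.98).

Still, the point at 99% of that stretch is not the path's end: its energy stands 9.9 kcal/mol above the minimum at the product end of the path. The step carries a reaction energy of -38.8 kcal/mol at B3LYP-D3(BJ)/def2-SVP in the gas phase, in electronic energy, between the minima at the two ends of the path. B3LYP-D3(BJ)/def2-SVP puts this step's reaction energy too high: on the same geometries ωB97M-V/def2-TZVP gives -48.4 kcal/mol.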